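Look at what stands around the reacting atoms in the reaction as drawn: `C[CH:4]=[N+:8]=[N-:1].CC1(C)CC(C)(C)[C:7]1=[S:3]>>CC1(C)CC(C)(C)[C:7]12[N:1]=[N:8][C@@H:4](C)[S:3]2`. As drawn, from left to right, this step is a 1,3-dipolar cycloaddition of a diazo compound to a thiocarbonyl group. What sits on the diazo carbon? You find that C4 bears one methyl group and one hydrogen and is double-bonded to N8, which carries the formal positive charge; the terminal N1 carries the formal negative charge. And on the other partner? The thiocarbonyl carbon C7 belongs to a four-membered carbon ring, and both of its ring neighbours bear two methyl groups each; a methylene group completes that ring. Which bonds must change? Two bonds form: C4-S3 joins the diazo carbon to sulfur, and N1-C7 joins the terminal nitrogen to the thiocarbonyl carbon. C4-N8 drops to a single bond, and S3-C7 drops to a single bond. What is new in the product? A ring of C7, N1, N8, C4 and S3 has closed, and both nitrogens are free of formal charge. C7 is now a spiro centre shared with the four-membered ring, and C4 is a stereocentre bearing its methyl group, its hydrogen, S3 and N8. The geometries come from B3LYP-D3(BJ)/def2-SVP; the barriers, electronic energies in the gas phase, count from the separated molecules. This step's barrier reads 10.9 kcal/mol at B3LYP/def2-SVP and 2.1 kcal/mol at B3LYP-D3(BJ)/def2-SVP, a move by -8.8 kcal/mol. Eight of ten of the 41 steps of its class computed alike show a move between -9.2 kcal/mol and -6.5 kcal/mol, with a median of -8.4 kcal/mol: this step lies inside that span. For a next step of this class computed alike, add the class's median to its barrier at B3LYP/def2-SVP and allow 1.9 kcal/mol either way for the barrier at B3LYP-D3(BJ)/def2-SVP: in the class itself that held for eight of ten or more of the steps. If nothing is added, this step's barrier at B3LYP/def2-SVP is 8.8 kcal/mol off the one at B3LYP-D3(BJ)/def2-SVP; once the median is added the distance is 0.4 kcal/mol (the sum: 2.5 kcal/mol): within the allowance. This step is one of the 41 steps counted.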